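`FC(F)(F)[C:3]#[N+:5][O-:1].COC(=O)[C:9]#[C:4]C(F)(F)F`

You have two bonds to make in this step, C3-C9 and O1-C4, and here is the reaction as drawn: `FC(F)(F)[C:3]#[N+:5][O-:1].COC(=O)[C:9]#[C:4]C(F)(F)F>>COC(=O)[c:9]1[c:3](C(F)(F)F)[n:5][o:1][c:4]1C(F)(F)F`.

As drawn, from left to right, this step is a 1,3-dipolar cycloaddition of a nitrile oxide to an alkyne.

What stands on the left? One molecule is the nitrile oxide `[O-:1][N+:5]#[C:3]C(F)(F)F`, a chain of three atoms, C3, N5 and O1. C3-N5 is drawn as a triple bond, N5 has a formal positive charge and O1 has a formal negative charge. The carbon end of that chain, C3, carries a trifluoromethyl group. The other molecule is the alkyne `COC(=O)[C:9]#[C:4]C(F)(F)F`, whose triple bond joins C9 and C4. C9 carries a methyl ester group, attached through its carbonyl carbon, and C4 carries a second trifluoromethyl group.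

And on the right? You find one molecule, `COC(=O)[c:9]1[c:3](C(F)(F)F)[n:5][o:1][c:4]1C(F)(F)F`, an isoxazole. Walk round its five-membered ring and you meet O1, N5, C3, C9 and C4, and then O1 again. The new bond C3-C9 links the carbon of the nitrile oxide to the alkyne carbon with the ester group. The new bond O1-C4 links the oxygen of the nitrile oxide to the alkyne carbon with the trifluoromethyl group.

Which bonds are gone? No pair of atoms joined on the left is parted on the right. C3-N5 and C9-C4 are drawn as triple bonds on the left and as ring bonds on the right. The product is drawn with formal charges on none of its atoms. The ester group on C9 stands between the two trifluoromethyl groups on C3 and C4.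

Both levels are run on one set of geometries, from B3LYP-D3(BJ)/def2-SVP; each reaction energy is taken between the separate, relaxed molecules of the two sides; the energies are electronic, in the gas phase.

From B3LYP-D3(BJ)/def2-SVP to ωB97M-V/def2-TZVP this step's reaction energy goes from -88.1 kcal/mol to -92.5 kcal/mol; the shift is -4.4 kcal/mol.

Over 231 counted steps of this class, the shift has a median of -3.5 kcal/mol, eight of ten from -4.5 kcal/mol to -2.6 kcal/mol; among those counted, this step lies inside that span.

As to a further step of the class, the reaction energy at ωB97M-V/def2-TZVP is estimated as the one at B3LYP-D3(BJ)/def2-SVP less 3.5 kcal/mol, with a margin of 1.0 kcal/mol (how far that span reaches from its median); the margin tells how well the one level can stand in for the other in this class, not how accurate either is.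

Applied to this step, the rule turns -88.1 kcal/mol into -91.6 kcal/mol (less 3.5 kcal/mol), against -92.5 kcal/mol at ωB97M-V/def2-TZVP; the two values lie 0.9 kcal/mol apart, inside the margin.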